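The bonds to be made and broken in `CO[C:8](C)=[C:5]=O.FC[CH:3]=[O:4]>>CO[C@:8]1(C)[C:5](=O)[O:4][C@@H:3]1CF` are few: C8-C3 forms and C5-O4 forms, while no bond breaks outright. Two double bonds give up one bond each: C8-C5 drops to a single bond, and C3-O4 drops to a single bond. One reactant is a ketene. In it, C8 carries a methoxy group and a methyl group and is doubly bonded to C5, and C5 is doubly bonded in turn to an oxygen atom that bears no label. The other reactant is an aldehyde, in which C3 carries one hydrogen and a fluoromethyl group and is doubly bonded to O4. Each reactant brings one pair of atoms to the product: C8 and C5 from the ketene, C3 and O4 from the aldehyde. Joining the two pairs at both ends closes a ring. C8 is bonded to C5, C5 to O4, O4 to C3 and C3 back to C8, so the product holds a four-membered ring of three carbons and one oxygen. The pairs C8 and O4, and C5 and C3, stand opposite each other in the drawn ring and share no bond. The product is a lactone: C5 ends with three bonded neighbours, namely C8, O4 and the unlabelled oxygen, which keeps its double bond. The methoxy and methyl groups stay on C8, and the hydrogen and the fluoromethyl group stay on C3. Both C8 and C3 are stereocentres in the product as drawn. No hydrogen moves, the fluorine stays on its methylene carbon, and the drawn structures carry no formal charges on either side. How high is the barrier on the way from the two reactants to this product?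

Energies are electronic, at B3LYP-D3(BJ)/def2-SVP; the barrier is counted from the complex of the two partners; each number in a solvent rests on single points at the gas-phase geometries and is set against the gas phase; 0.5 kcal/mol or less counts as about the same. The calculation gives the step a barrier of 20.5 kcal/mol in the gas phase. In the conductor-like model acetonitrile lowers the barrier by 1.3 kcal/mol and toluene lowers it by 0.7 kcal/mol. In SMD acetonitrile lowers the barrier by 1.3 kcal/mol and toluene lowers it by 0.5 kcal/mol: the second counts as about the same as in the gas phase. Which of the two continuum models is used, the conductor-like one or SMD, moves the barrier by no more than 0.5 kcal/mol for either solvent. The charges are IAO charges. As drawn, the labelled atoms are C8 and C5 of the ketene and C3 and O4 of the aldehyde; at them C8-C3 forms, C5-O4 forms, and C8-C5 and C3-O4 each drop to a single bond. At the transition state the labelled atoms bear about as much charge, signs aside, as at the reactant end of the path: within 0.10 e. In every 100 of the 8,461 steps computed alike whose labelled atoms bear about as much charge, signs aside, at the transition state, within 0.10 e, acetonitrile in the conductor-like model lowers the barrier in 54, raises it in 13 and leaves it about the same in 33: this step belongs to the 54 with the lower barrier; in SMD acetonitrile lowers this step's barrier.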